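The first reactant, `C[N-:4][N+:6]#[C:7]C(=O)OC`, carries a methyl group on the anionic nitrogen N4, a cationic nitrogen N6 in the middle, and a terminal carbon C7 that bears a methyl ester group. The second reactant, `[CH:8]#[C:3]OC`, is an alkyne with a methoxy group on C3 and a hydrogen on C8. Written with labels, the step is `COC(=O)[C:7]#[N+:6][N-:4]C.CO[C:3]#[CH:8]>>COC(=O)[c:7]1[n:6][n:4](C)[cH:8][c:3]1OC`.

The drawn structures fix the bookkeeping. C7-C3 forms and N4-C8 forms, so a five-membered ring closes in `COC(=O)[c:7]1[n:6][n:4](C)[cH:8][c:3]1OC`. In this product the ester-bearing carbon C7 stands next to the methoxy-bearing carbon C3, while the methylated nitrogen N4 is joined to C8, which keeps its hydrogen.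

What the drawings leave open is the energy. How high is the barrier of this addition, and how far does the number depend on the level at which it is evaluated? A convention is needed to put the question precisely: the level is B3LYP-D3(BJ)/def2-SVP in the gas phase and the energies are given in electronic energy, unless something else is named; a barrier is counted from the separated molecules. The saddle point and the minima on both sides were optimised at that level; every other value discussed below is a single point on those structures.

At the geometry's own level the calculation finds a barrier in electronic energy above the separated molecules at B3LYP-D3(BJ)/def2-SVP in the gas phase that comes to 5.9 kcal/mol. The product side is described there by a -115.7 kcal/mol reaction energy in electronic energy between the separate, relaxed molecules of the two sides at B3LYP-D3(BJ)/def2-SVP in the gas phase.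

What follows when the basis set alone is exchanged? The single points yield a barrier in electronic energy above the separated molecules at B3LYP-D3(BJ)/def2-TZVP//B3LYP-D3(BJ)/def2-SVP in the gas phase that comes to 8.6 kcal/mol. Set against the starting value, in electronic energy in the gas phase, the change from B3LYP-D3(BJ)/def2-SVP to B3LYP-D3(BJ)/def2-TZVP//B3LYP-D3(BJ)/def2-SVP raises the barrier, counted from the separated molecules, by 2.7 kcal/mol. The companion quantity is a -106.8 kcal/mol reaction energy in electronic energy between the separate, relaxed molecules of the two sides at B3LYP-D3(BJ)/def2-TZVP//B3LYP-D3(BJ)/def2-SVP in the gas phase.

The two remaining levels share another functional. With the first of them the step has a barrier in electronic energy above the separated molecules at M06-2X/6-311+G(d,p)//B3LYP-D3(BJ)/def2-SVP in the gas phase that comes to 9.7 kcal/mol. Here, in electronic energy in the gas phase, the change from B3LYP-D3(BJ)/def2-SVP to M06-2X/6-311+G(d,p)//B3LYP-D3(BJ)/def2-SVP raises the barrier, counted from the separated molecules, by 3.8 kcal/mol. For the overall change this treatment returns a -115.2 kcal/mol reaction energy in electronic energy between the separate, relaxed molecules of the two sides at M06-2X/6-311+G(d,p)//B3LYP-D3(BJ)/def2-SVP in the gas phase.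

The second of the pair completes the series with a barrier in electronic energy above the separated molecules at M06-2X/def2-TZVP//B3LYP-D3(BJ)/def2-SVP in the gas phase that comes to 11.6 kcal/mol. The overall change is then a -113.3 kcal/mol reaction energy in electronic energy between the separate, relaxed molecules of the two sides at M06-2X/def2-TZVP//B3LYP-D3(BJ)/def2-SVP in the gas phase. What is shown is limited to these four levels and this one saddle point, and for the last of them, in electronic energy in the gas phase, the change from B3LYP-D3(BJ)/def2-SVP to M06-2X/def2-TZVP//B3LYP-D3(BJ)/def2-SVP raises the barrier, counted from the separated molecules, by 5.7 kcal/mol.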